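The question: which bonds change in the step `O=[C:7]1CN[CH2:6]1.[CH2:2]=[CH2:9]>>O=[C:7]1CN[CH2:6][CH2:2][CH2:9]1`, and how high is its barrier? C7 is a carbonyl carbon: it carries a doubly bonded oxygen and stands in the four-membered ring of `O=[C:7]1CN[CH2:6]1`, a ketone whose ring also holds one nitrogen. C6 is a ring methylene carbon, bonded to C7 on one side and to the ring nitrogen on the other. That nitrogen bears one hydrogen, and its second ring bond goes to an unlabelled methylene carbon, which closes the ring at C7. This unlabelled carbon takes no part in the bond changes. C2 and C9 are the two methylene ends of ethene, `[CH2:2]=[CH2:9]`, joined by a double bond and bearing hydrogen alone. The reacting atoms are C6, C7, C2 and C9. Steps of two public data sets, computed anew, with the same pattern of forming, breaking and order-changing bonds between the same elements make up its class. The step inserts the two carbons of ethene between C6 and C7. C6-C7 breaks, and the ketone ring opens at the bond between the carbonyl carbon and its methylene neighbour. C6-C2 forms at the methylene carbon next to nitrogen. C9-C7 forms at the carbonyl carbon, in the same step. C9-C2 drops to a single bond. At the saddle point the reacting atoms C6, C2, C9 and C7 form a ring of four atoms. The product `O=[C:7]1[CH2:9][CH2:2][CH2:6]NC1` is a ketone with a six-membered ring that holds the nitrogen and the two carbons from ethene as new members. C7 keeps its oxygen and now bears C9, and C6 keeps its nitrogen and now bears C2. Both barriers are electronic energies in the gas phase, counted from the separated molecules, on geometries from B3LYP-D3(BJ)/def2-SVP. 58.4 kcal/mol at B3LYP/def2-SVP, 52.9 kcal/mol at B3LYP-D3(BJ)/def2-SVP: this step's barrier moves by -5.5 kcal/mol between the two. Eight of ten of the 189 steps of its class computed alike show a move between -8.6 kcal/mol and -5.6 kcal/mol, with a median of -7.1 kcal/mol: this step lies over the upper end of that span. The barrier at B3LYP/def2-SVP with the class's median added came within 1.5 kcal/mol of the barrier at B3LYP-D3(BJ)/def2-SVP in eight of ten or more of these steps: allow for as much on a next step of the class. On this step itself 58.4 kcal/mol with the median added gives 51.3 kcal/mol, 1.6 kcal/mol from the 52.9 kcal/mol at B3LYP-D3(BJ)/def2-SVP: outside that allowance; taken as it is, the barrier at B3LYP/def2-SVP misses that at B3LYP-D3(BJ)/def2-SVP by 5.5 kcal/mol; this step is itself among the 189 steps counted.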